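Student's question: which bonds change when this molecule comes apart, and how high is the climb?

Let us read the drawing first: `CS[C:7](=[S:1])[O:5][C@@H:3](C(C)(C)C)[CH3:2]>>CS[C:7]([SH:1])=[O:5].CC(C)(C)[CH:3]=[CH2:2]`. C3 carries a tert-butyl group, the methyl carbon C2 and O5. H2 is one of the hydrogens on C2. Across O5 stands C7, which bears the thiocarbonyl sulfur S1 and a methyl group bound through a second sulfur. On the right of the arrow are two molecules: `CS[C:7](=[O:5])[SH:1]`, where the former H2 sits on S1, and the alkene `[CH2:2]=[CH:3]C(C)(C)C`, where C2 and C3 share a double bond.

The step drawn here, read from left to right, is a Chugaev elimination.

Now list what the drawing demands. H2-S1 forms, while H2-C2 and C3-O5 break. As drawn, C2-C3 rises to a double bond, O5-C7 rises to a double bond and C7-S1 drops to a single bond. At the transition state the reacting atoms form a ring of six atoms: S1, C7, O5, C3, C2 and H2.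

Before any numbers, consider what a forecaster made of these structures. The forecaster expected one concerted stage with a single transition state. The forecaster reasoned that the tert-butyl group on C3 would stabilise positive charge on the stretching carbon-oxygen bond. It reasoned that the hydrogens on C2 would be poorly acidic. C3-O5 was therefore expected to change earlier than H2-C2. The forecaster judged that the transition state would be central. It reasoned that stretching a strong carbon-oxygen single bond would set the height of the barrier.

Two conventions come next, and then we can walk along the path. What follows is electronic energy at B3LYP-D3(BJ)/def2-SVP in the gas phase wherever nothing else is named, with each barrier counted from the minimum at the reactant end of the path. Also, the bond orders are of Wiberg's kind, in the IAO basis.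

The atoms to watch are H2 and O5. At 25% of the stretch of the path in which the bonds change the electronic energy at B3LYP-D3(BJ)/def2-SVP in the gas phase is 20.6 kcal/mol above the minimum at the reactant end of the path, with H2-S1 at 2.17 Å (bond order 0.08), H2-C2 at 1.11 Å (0.85), C3-O5 at 1.81 Å (0.63).

Where does the transition state lie? The transition state comes at 63% of the stretch of the path in which the bonds change. The blind forecast that the transition state would be central holds: the three forming and breaking bonds have made 47% of their change in bond order at the transition state, on average: by that measure (under 40% early, over 60% late) it is central; where it lies on the way, in per cent of the stretch, is another measure.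

Do the bonds change together or one after the other? Along the path H2-S1 lags behind C3-O5, while along the path H2-C2 and H2-S1 change together. Set the two breaking bonds side by side: C3-O5 reaches half of its change at 45% of the stretch of the path in which the bonds change, and H2-C2 reaches half of its change at 70% of that stretch. The blind forecast that C3-O5 would change before H2-C2 along the path holds: along the path C3-O5 changes before H2-C2. As for the shape of the path, the forecast that the path would run in one stage holds: along the path the bonds change in one stage.

How high is that transition state? The calculation gives a barrier in electronic energy above the minimum at the reactant end of the path at ωB97M-V/def2-TZVP//B3LYP-D3(BJ)/def2-SVP in the gas phase that comes to 33.6 kcal/mol. Beside it stands a barrier in electronic energy above the minimum at the reactant end of the path at B3LYP-D3(BJ)/def2-SVP in the gas phase that comes to 28.1 kcal/mol. The blind forecast of 39.0 kcal/mol for the barrier in electronic energy above the minimum at the reactant end of the path at B3LYP-D3(BJ)/def2-SVP in the gas phase lies 10.9 kcal/mol over the calculated value.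

Now go on past the saddle point and look again at H2, between S1 and C2. At 95% of the stretch of the path in which the bonds change the electronic energy at B3LYP-D3(BJ)/def2-SVP in the gas phase is 16.5 kcal/mol above the minimum at the reactant end of the path, with H2-S1 at 1.37 Å (bond order 0.87), H2-C2 at 1.88 Å (0.08), C3-O5 at 2.40 Å (0.04). The point at 95% of that stretch is not the path's end: its energy stands 11.4 kcal/mol above the minimum at the product end of the path. The step as a whole carries a 5.1 kcal/mol reaction energy in electronic energy between the minima at the two ends of the path at B3LYP-D3(BJ)/def2-SVP in the gas phase.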